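Start with what sits at the reacting atoms in `CC/[C:8](=[CH:2]/[CH-:4][N+:6]#[C:10]C)[CH3:3]>>CC[C:8](/[CH:2]=[CH:4]\[N:6]=[CH:10]\C)=[CH2:3]`: C3 is a methyl carbon on C8, and C8 also carries an ethyl group and a double bond to C2; C10, at the other end, bears a methyl group and is triple-bonded to N6. The step drawn here, read from left to right, is a [1,6] shift of hydrogen from a methyl group, cis to the dipole on the far carbon of the vinyl group, to the nitrile carbon of a C-vinyl nitrile ylide, giving a 2-azatriene. Between those two ends lie C2, with its one hydrogen, then C4, with one hydrogen and the formal negative charge, then N6, with the formal positive charge. H3 is the atom that travels: the C3-H3 bond breaks and the C10-H3 bond forms. In the same step C3-C8 rises to a double bond, C2-C4 rises to a double bond, and C8-C2 drops to a single bond. New in the product: a methylene end at C3, and a C10 that bears H3 and its methyl group, doubly bonded to N6, with both formal charges gone. Electronic energies in the gas phase, barriers from the reactant at its lowest located minimum; both levels on geometries from B3LYP-D3(BJ)/def2-SVP. -1.1 kcal/mol: by so much this step's barrier moves from M06-2X/def2-TZVP, 16.5 kcal/mol, to ωB97M-V/def2-TZVP, 15.4 kcal/mol. Of its class 166 steps are computed alike: for them that move has a median of -1.0 kcal/mol, and eight of ten lie between -1.5 kcal/mol and -0.7 kcal/mol: this step lies inside that span. For a next step of this class computed alike, add the class's median to its barrier at M06-2X/def2-TZVP and allow 0.5 kcal/mol either way for the barrier at ωB97M-V/def2-TZVP: the sum lay that near in eight of ten or more of the steps counted. Taken as it is, this step's barrier at M06-2X/def2-TZVP misses the one at ωB97M-V/def2-TZVP by 1.1 kcal/mol; after the median is added the sum, 15.5 kcal/mol, stands 0.1 kcal/mol away, within the allowance. The 166 steps counted include this step.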